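Let us start with what stands on the board. The alkyne `[CH:2]#[C:4]CCC(=O)OC` is terminal: C2 carries one hydrogen, and C4 carries a chain of two methylene groups that ends in a methyl ester. The borane `C[BH:3]C` has two methyl groups on B3, and its third neighbour is H3. Written out with labels, our step is `COC(=O)CC[C:4]#[CH:2].C[BH:3]C>>COC(=O)CC[C:4](=[CH2:2])[B:3](C)C`. We see the C4-B3 bond and the C2-H3 bond form, and the B3-H3 bond breaks. So C2 ends up with two hydrogens, and C4 bears both the boron and the chain. As drawn, from left to right, this step is a hydroboration of an alkyne by a free monomeric borane, boron and hydrogen adding to one side over four centres.

What would we forecast from these drawings alone? The forecaster reasoned that this boron is strongly electron-deficient. It expected a strong first contact between boron and the pi system of the alkyne. That contact should keep the climb from the complex easy. The forecaster judged the ester electronically almost silent at the triple bond. The forecaster reasoned that trading a pi bond for a strong carbon-hydrogen bond and a strong carbon-boron bond would make the step strongly exothermic. It expected a small extra stabilisation of the product from the empty boron orbital and the new double bond.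

Now we want numbers, and we begin by agreeing on what they mean. Unless something else is named, an energy here is an electronic energy at ωB97M-V/def2-TZVP on geometries from B3LYP-D3(BJ)/def2-SVP in the gas phase, and a barrier is counted from the complex of the two partners.

How high is the saddle point? For the bare electronic picture, the calculation finds a barrier of 6.6 kcal/mol in electronic energy above the complex of the two partners at ωB97M-V/def2-TZVP//B3LYP-D3(BJ)/def2-SVP in the gas phase. As to the climb, the blind forecast of 9.0 kcal/mol for the barrier in electronic energy above the complex of the two partners at ωB97M-V/def2-TZVP//B3LYP-D3(BJ)/def2-SVP in the gas phase lies 2.4 kcal/mol over the calculated value.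

Let us now keep the saddle point fixed and change only the kind of energy we quote. With zero-point energy included, we write down a barrier of 7.3 kcal/mol in electronic energy with zero-point energy above the complex of the two partners at ωB97M-V/def2-TZVP//B3LYP-D3(BJ)/def2-SVP in the gas phase. Enthalpy is the next entry on the board, with a barrier of 6.1 kcal/mol in enthalpy above the complex of the two partners at ωB97M-V/def2-TZVP//B3LYP-D3(BJ)/def2-SVP in the gas phase. Passing to free energy, we arrive at a barrier of 9.3 kcal/mol in free energy (harmonic, 1 atm) above the complex of the two partners at ωB97M-V/def2-TZVP//B3LYP-D3(BJ)/def2-SVP in the gas phase. Going from electronic energy to free energy (harmonic, 1 atm) at B3LYP-D3(BJ)/def2-SVP in the gas phase raises the barrier, counted from the complex of the two partners, by 2.7 kcal/mol. Next we change the treatment of the low modes, and the entry becomes a barrier of 8.8 kcal/mol in free energy (low modes after Grimme, 1 atm) above the complex of the two partners at ωB97M-V/def2-TZVP//B3LYP-D3(BJ)/def2-SVP in the gas phase. Going from electronic energy to free energy (low modes after Grimme, 1 atm) at B3LYP-D3(BJ)/def2-SVP in the gas phase raises the barrier, counted from the complex of the two partners, by 2.2 kcal/mol.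

One more choice remains on the board. For a free energy of dissolved species, the standard state is a fixed concentration, counted in moles per litre, in place of a fixed gas pressure. On that footing we note a barrier of 9.3 kcal/mol in free energy (harmonic, 1 M) above the complex of the two partners at ωB97M-V/def2-TZVP//B3LYP-D3(BJ)/def2-SVP in the gas phase. Its partner entry is a barrier of 8.8 kcal/mol in free energy (low modes after Grimme, 1 M) above the complex of the two partners at ωB97M-V/def2-TZVP//B3LYP-D3(BJ)/def2-SVP in the gas phase.

Where does the step lead? The path ends with a reaction energy of -46.0 kcal/mol in electronic energy between the minima at the two ends of the path at B3LYP-D3(BJ)/def2-SVP in the gas phase. The step carries a reaction energy of -43.6 kcal/mol in electronic energy between the minima at the two ends of the path at ωB97M-V/def2-TZVP//B3LYP-D3(BJ)/def2-SVP in the gas phase. The blind forecast of -42.0 kcal/mol for the reaction energy in electronic energy between the minima at the two ends of the path at ωB97M-V/def2-TZVP//B3LYP-D3(BJ)/def2-SVP in the gas phase lies 1.6 kcal/mol over the calculated value and counts as a hit.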